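`C=[C:4](O)[O:7][CH2:6][NH:1]C(N)=O`

What has to happen to the bonds? N1-C4 forms, C4-O7 breaks and C6-N1 breaks. C6-O7, drawn single in the reactant, rises to a double bond in the product. The reactant is `C=[C:4](O)[O:7][CH2:6][NH:1]C(N)=O`. In it O7 links C4 to the methylene carbon C6, and C6 carries N1 of the urea group. The products are `[O:7]=[CH2:6]` and `C=[C:4](O)[NH:1]C(N)=O`: the methylene unit leaves with O7, and N1 takes the place of O7 on C4. At the saddle point the reacting atoms N1, C4, O7 and C6 form a ring of four atoms.

A sceptic wants to know what kind of number is on offer. At which level were the structures optimised, what kind of energy is meant, and where is the zero? The convention comes next: unless something else is named, an energy here is an electronic energy at B3LYP-D3(BJ)/def2-SVP in the gas phase, and a barrier is counted from the minimum at the reactant end of the path.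

How high is the climb at the level that found the geometry? For this step the optimised structures yield a 62.1 kcal/mol barrier in electronic energy above the minimum at the reactant end of the path at B3LYP-D3(BJ)/def2-SVP in the gas phase. And what separates the two ends of the path? The same structures yield a reaction energy of 5.2 kcal/mol in electronic energy between the minima at the two ends of the path at B3LYP-D3(BJ)/def2-SVP in the gas phase.

One level is one opinion. What does a single point give when the same structures are kept and the dispersion term is left out of the name? The answer for the saddle point is a 64.4 kcal/mol barrier in electronic energy above the minimum at the reactant end of the path at B3LYP/def2-SVP//B3LYP-D3(BJ)/def2-SVP in the gas phase. As for the difference, set against B3LYP-D3(BJ)/def2-SVP, B3LYP/def2-SVP//B3LYP-D3(BJ)/def2-SVP raises the barrier, counted from the minimum at the reactant end of the path, by 2.2 kcal/mol, both in electronic energy in the gas phase. For the ends of the path this single point has a reaction energy of 4.8 kcal/mol in electronic energy between the minima at the two ends of the path at B3LYP/def2-SVP//B3LYP-D3(BJ)/def2-SVP in the gas phase.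

What of the remaining level, which differs in both parts of its name? Here the single points have a 64.0 kcal/mol barrier in electronic energy above the minimum at the reactant end of the path at ωB97M-V/def2-TZVP//B3LYP-D3(BJ)/def2-SVP in the gas phase. Between the two minima they have a reaction energy of 7.8 kcal/mol in electronic energy between the minima at the two ends of the path at ωB97M-V/def2-TZVP//B3LYP-D3(BJ)/def2-SVP in the gas phase. How does that barrier stand against the geometry's own level? In the calculation, set against B3LYP-D3(BJ)/def2-SVP, ωB97M-V/def2-TZVP//B3LYP-D3(BJ)/def2-SVP raises the barrier, counted from the minimum at the reactant end of the path, by 1.9 kcal/mol, both in electronic energy in the gas phase.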